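`Fc1cc([C@H]2CCN(C)C2)cc[c:6]1[C:4]([NH:1][c:2]1nc2n(cc(nc2C)C)c1)=[O:5]`, compound P, opens at a methyl group on a six-membered ring that is fused to a five-membered ring, with nitrogen in each ring and a second methyl group on the six-membered ring. From the five-membered ring, C2 carries N1, and N1 holds H1 and the carbonyl carbon C4, which leads to C6 of a benzene ring with fluorine on the neighbouring carbon and a methylated pyrrolidine ring opposite C6. Coordinates and energies were taken from OrbMol v2 (a neural network potential). The side of O5 of compound P is held by C2 in the form it leaves and by H1 in the form it reaches. C4-N1 of compound P goes from 1.36 Å in the form it leaves to 1.45 Å at the transition state and to 1.38 Å in the form it reaches. C2-N1 of compound P turns as well on the way, and C4-C6 of compound P turns as well on the way.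

`N1(CCN(CC1)C)c1nc(c(c(n1)C)Sc1ncc[c:7](n1)[NH:10][C:8](CC)=[O:11])C`, compound Q, opens at a methylpiperazine ring on a pyrimidine ring with two methyl groups. A sulfur atom links that ring to a second pyrimidine ring, whose C7 carries N10, and N10 holds H10 and the carbonyl carbon C8 with its ethyl group. In the form it leaves H10 of compound Q stands on the side of O11, and in the form it reaches C7 does. In the form it leaves C8-N10 of compound Q is 1.40 Å, at the transition state 1.46 Å, in the form it reaches 1.40 Å.

`c1cccc2c(cn(c21)C)S(=O)(=[O:12])C[C:14](=[O:15])[NH:13][c:17]1cc(Cl)ccc1Cl`, compound R, opens at a methylated indole whose five-membered ring carries a sulfonyl group, with O12 as one of its oxygens. A methylene group joins the sulfur to the carbonyl carbon C14, and C14 meets N13, which holds H13 and C17 of a benzene ring with two chlorines across from each other. C17 and H13 of compound R trade places: C17 is on the side of O15 in the form it leaves, H13 in the form it reaches. At the transition state C14-N13 of compound R comes to 1.44 Å; it is 1.37 Å in the form it leaves and 1.37 Å in the form it reaches. At the saddle point the distance H13···O12 of compound R comes to 2.1 Å; it is 2.2 Å in the form it leaves and 4.1 Å in the form it reaches. A turn about N13-C17 of compound R comes with the motion.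

In each the step is a rotation about the bond from carbon to nitrogen in an N-aryl amide. How do these barriers rank? Gas-phase electronic energy is meant, measured from the first minimum. The calculation finds an 11.9 kcal/mol barrier for compound Q. It gives a saddle point 17.2 kcal/mol above the start for compound R and a 22.3 kcal/mol barrier for compound P. Each barrier comes from one starting conformer only. The second minimum of compound Q sits 5.5 kcal/mol above the first. OrbMol v2 approximates ωB97M-V with def2-TZVPD. Counted from the start, the final form of compound R is 2.2 kcal/mol higher. Each molecule has a single located saddle point here, and others may exist. The second minimum of compound P sits 7.4 kcal/mol above the first. Ranked by rising barrier: compound Q, compound R, compound P. Each of these amides carries a different ring on its nitrogen and a different group on its carbonyl carbon. These are different molecules, so a gap in barrier need not come from the axis alone.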